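How high is the barrier of the step `C/[CH:1]=[CH:2]/[CH:3]=[CH:4]/Cl.c1cc(C[CH:8]=[O:5])ccn1>>C[C@H:1]1[CH:2]=[CH:3][C@@H:4](Cl)[C@H:8](Cc2ccncc2)[O:5]1` at each level of theory applied to its optimised structures?

The ring of atoms in which the bonds change runs through C1, C2, C3, C4, C8 and O5, six atoms at the saddle point, and the transition state is exo. The first molecule carries a methyl group on C1 and a chlorine on C4, with double bonds at C2-C1 and C4-C3. The second molecule carries the carbon-oxygen double bond C8-O5, and C8 is joined through a methylene group to a pyridine ring. Reading across the arrow, C4-C8 forms and C1-O5 forms, closing the ring of the product. C4-C3 drops to a single bond, C2-C1 drops to a single bond and C8-O5 drops to a single bond, while C3-C2 rises to a double bond. The step drawn here, read from left to right, is a hetero-Diels-Alder reaction of a diene with a heterodienophile.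

How high is the barrier, and what is the reaction energy? What does each further level give for the same structures?

The saddle point and the minima on both sides were optimised at B3LYP-D3(BJ)/def2-SVP, and every other level named below is a single point on those geometries. For the energies, unless something else is named, an energy here is an electronic energy at B3LYP-D3(BJ)/def2-SVP in the gas phase and a barrier is counted from the separated molecules. The step passes over a 13.6 kcal/mol barrier in electronic energy above the separated molecules at B3LYP-D3(BJ)/def2-SVP in the gas phase. It ends with a -29.9 kcal/mol reaction energy in electronic energy between the separate, relaxed molecules of the two sides at B3LYP-D3(BJ)/def2-SVP in the gas phase.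

The single points come next, one functional after another. The first single point gives a 25.7 kcal/mol barrier in electronic energy above the separated molecules at B3LYP/6-31G(d)//B3LYP-D3(BJ)/def2-SVP in the gas phase. Across the whole step it has a -19.6 kcal/mol reaction energy in electronic energy between the separate, relaxed molecules of the two sides at B3LYP/6-31G(d)//B3LYP-D3(BJ)/def2-SVP in the gas phase. Going from B3LYP-D3(BJ)/def2-SVP to B3LYP/6-31G(d)//B3LYP-D3(BJ)/def2-SVP, in electronic energy in the gas phase, raises the barrier, counted from the separated molecules, by 12.1 kcal/mol.

The next single point carries a 16.9 kcal/mol barrier in electronic energy above the separated molecules at M06-2X/6-31G(d)//B3LYP-D3(BJ)/def2-SVP in the gas phase. The step as a whole comes with a -35.9 kcal/mol reaction energy in electronic energy between the separate, relaxed molecules of the two sides at M06-2X/6-31G(d)//B3LYP-D3(BJ)/def2-SVP in the gas phase. Going from B3LYP-D3(BJ)/def2-SVP to M06-2X/6-31G(d)//B3LYP-D3(BJ)/def2-SVP, in electronic energy in the gas phase, raises the barrier, counted from the separated molecules, by 3.3 kcal/mol.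

A further single point carries a 12.3 kcal/mol barrier in electronic energy above the separated molecules at PBE0-D3(BJ)/def2-SVP//B3LYP-D3(BJ)/def2-SVP in the gas phase. For the whole step the result is a -37.2 kcal/mol reaction energy in electronic energy between the separate, relaxed molecules of the two sides at PBE0-D3(BJ)/def2-SVP//B3LYP-D3(BJ)/def2-SVP in the gas phase. Going from B3LYP-D3(BJ)/def2-SVP to PBE0-D3(BJ)/def2-SVP//B3LYP-D3(BJ)/def2-SVP, in electronic energy in the gas phase, lowers the barrier, counted from the separated molecules, by 1.3 kcal/mol.

On the same structures the calculation finally finds a 19.9 kcal/mol barrier in electronic energy above the separated molecules at ωB97M-V/def2-TZVP//B3LYP-D3(BJ)/def2-SVP in the gas phase. Over the whole step there is a -30.9 kcal/mol reaction energy in electronic energy between the separate, relaxed molecules of the two sides at ωB97M-V/def2-TZVP//B3LYP-D3(BJ)/def2-SVP in the gas phase. Going from B3LYP-D3(BJ)/def2-SVP to ωB97M-V/def2-TZVP//B3LYP-D3(BJ)/def2-SVP, in electronic energy in the gas phase, raises the barrier, counted from the separated molecules, by 6.3 kcal/mol.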